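The question is what number counts as the barrier of the step `CC/[CH:5]=[CH:8]/[CH+]/[CH:1]=[CH:9]/Cl>>CC[C@@H:5]1[CH+:8]C=[CH:1][C@H:9]1Cl`. An ethyl group sits on C5 and a chlorine on C9, the two ends of a conjugated chain of five carbons. C5 is double-bonded to C8 and C1 to C9, and the formal positive charge stands on the unlabelled carbon between C8 and C1. Joining the two ends closes the ring: C5-C9 forms, C5-C8 drops to a single bond, C1-C9 drops to a single bond, and the bond between C1 and that unlabelled carbon rises to a double bond. The drawn product holds a ring of five carbon atoms. Its formal positive charge stands on C8, and the ethyl group and the chlorine sit on neighbouring ring carbons.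

The step drawn here, read from left to right, is a 4 pi electrocyclic ring closure of a pentadienyl cation.

Three questions are open. How high does the saddle point stand above the reactant? From which minimum is that height counted? How far does the number move when the level changes on the same geometries?

An energy needs a convention, and here it is this: unless something else is named, an energy here is an electronic energy at ωB97M-V/def2-TZVP on geometries from B3LYP-D3(BJ)/def2-SVP in the gas phase, and a barrier is counted from the reactant at its lowest located minimum. For this closure, the calculation arrives at a 14.9 kcal/mol barrier in electronic energy above the reactant at its lowest located minimum at ωB97M-V/def2-TZVP//B3LYP-D3(BJ)/def2-SVP in the gas phase.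

Now the starting point of the count. The path through the saddle point begins in a minimum at the reactant end, and that minimum is a starting point of its own. Counted from it, the step has a 7.0 kcal/mol barrier in electronic energy above the minimum at the reactant end of the path at ωB97M-V/def2-TZVP//B3LYP-D3(BJ)/def2-SVP in the gas phase.

What do other methods give on the same structures? Keeping the structures of the saddle point and of the minima on both sides as B3LYP-D3(BJ)/def2-SVP gave them, the barrier in electronic energy above the reactant at its lowest located minimum in the gas phase is 19.3 kcal/mol at B3LYP-D3(BJ)/def2-SVP, 18.4 kcal/mol at B3LYP-D3(BJ)/6-31G(d), 17.0 kcal/mol at M06-2X/def2-TZVP, 15.8 kcal/mol at ωB97X-D/6-311+G(d,p) and 14.9 kcal/mol at ωB97M-V/def2-TZVP.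

What does each change of level do on its own? Going from B3LYP-D3(BJ)/def2-SVP to B3LYP-D3(BJ)/6-31G(d)//B3LYP-D3(BJ)/def2-SVP, in electronic energy in the gas phase, moves the barrier, counted from the reactant at its lowest located minimum, by 0.9 kcal/mol, which counts as about the same. Next, going from B3LYP-D3(BJ)/def2-SVP to M06-2X/def2-TZVP//B3LYP-D3(BJ)/def2-SVP, in electronic energy in the gas phase, lowers the barrier, counted from the reactant at its lowest located minimum, by 2.3 kcal/mol. Then, going from B3LYP-D3(BJ)/def2-SVP to ωB97X-D/6-311+G(d,p)//B3LYP-D3(BJ)/def2-SVP, in electronic energy in the gas phase, lowers the barrier, counted from the reactant at its lowest located minimum, by 3.5 kcal/mol.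

Where does the step lead? The closure has a reaction energy of -7.6 kcal/mol in electronic energy between the minima at the two ends of the path at ωB97M-V/def2-TZVP//B3LYP-D3(BJ)/def2-SVP in the gas phase. The step also has a reaction energy of -1.0 kcal/mol in electronic energy between the minima at the two ends of the path at B3LYP-D3(BJ)/def2-SVP in the gas phase.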